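In the diene `[CH2:5]=[CH:7]/[CH:3]=[CH:1]/C(C)=O` an acetyl group sits on C1, while the other terminus, C5, is an unsubstituted methylene end. In the partner `C[N:2]=[O:4]` the nitrogen N2 carries a methyl group and O4 carries nothing. The labelled reaction is `CC(=O)/[CH:1]=[CH:3]/[CH:7]=[CH2:5].C[N:2]=[O:4]>>CC(=O)[C@@H:1]1[CH:3]=[CH:7][CH2:5][O:4][N:2]1C`. Two bonds form, C1-N2 and C5-O4, so a ring closes. Within the diene, C1-C3 drops to a single bond, C7-C5 drops to a single bond, and C3-C7 rises to a double bond. The bond N2-O4 drops to a single bond and stays in the product. The transition state is endo, with the reacting atoms in a ring of six.

From the structures the forecaster reasoned that the nitroso partner should react readily, since its pi bond was thought to be weak and polar. The forecaster argued that the acetyl group would weaken the diene as a donor, so the barrier should lie above that of an unsubstituted diene. It reasoned that bringing the diene into its reactive conformation would add to the cost. For the reaction energy the forecaster expected a clear release, since two new sigma bonds would replace two pi bonds. It thought that the weak single bond between nitrogen and oxygen and the lost conjugation of the acetyl group would temper that release.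

By convention, energies are given in electronic energy at ωB97M-V/def2-TZVP//B3LYP-D3(BJ)/def2-SVP in the gas phase, unless something else is named, and a barrier is counted from the separated molecules. For the saddle point the calculation finds a barrier of 13.9 kcal/mol in electronic energy above the separated molecules at ωB97M-V/def2-TZVP//B3LYP-D3(BJ)/def2-SVP in the gas phase. The blind forecast of 14.0 kcal/mol for the barrier in electronic energy above the separated molecules at ωB97M-V/def2-TZVP//B3LYP-D3(BJ)/def2-SVP in the gas phase was 0.1 kcal/mol too high, which counts as a hit. Across the whole step the computed result is a -32.4 kcal/mol reaction energy in electronic energy between the separate, relaxed molecules of the two sides at ωB97M-V/def2-TZVP//B3LYP-D3(BJ)/def2-SVP in the gas phase. On the energy released, the blind forecast of -27.0 kcal/mol for the reaction energy in electronic energy between the separate, relaxed molecules of the two sides at ωB97M-V/def2-TZVP//B3LYP-D3(BJ)/def2-SVP in the gas phase was 5.4 kcal/mol too high.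

The same saddle point can also be counted from another starting point. The two partners form a complex, and from there the climb comes out as a barrier of 16.5 kcal/mol in electronic energy above the complex of the two partners at ωB97M-V/def2-TZVP//B3LYP-D3(BJ)/def2-SVP in the gas phase.

The level of theory is the next thing to vary. Side by side, with the saddle point and the minima on both sides kept as optimised at B3LYP-D3(BJ)/def2-SVP, the barrier in electronic energy above the separated molecules in the gas phase comes to 4.3 kcal/mol at B3LYP-D3(BJ)/def2-SVP, 11.2 kcal/mol at M06-2X/6-311+G(d,p), 2.9 kcal/mol at PBE0-D3(BJ)/def2-SVP, 13.5 kcal/mol at ωB97X-D/def2-TZVP and 13.9 kcal/mol at ωB97M-V/def2-TZVP. Against the level of the geometry, in electronic energy in the gas phase, the change from B3LYP-D3(BJ)/def2-SVP to ωB97X-D/def2-TZVP//B3LYP-D3(BJ)/def2-SVP raises the barrier, counted from the separated molecules, by 9.2 kcal/mol. Likewise, in electronic energy in the gas phase, the change from B3LYP-D3(BJ)/def2-SVP to M06-2X/6-311+G(d,p)//B3LYP-D3(BJ)/def2-SVP raises the barrier, counted from the separated molecules, by 6.9 kcal/mol. For the remaining functional, in electronic energy in the gas phase, the change from B3LYP-D3(BJ)/def2-SVP to PBE0-D3(BJ)/def2-SVP//B3LYP-D3(BJ)/def2-SVP lowers the barrier, counted from the separated molecules, by 1.4 kcal/mol.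

The medium comes last. For acetonitrile, going from the gas phase to the SMD (solvation model based on density) continuum model of acetonitrile at B3LYP-D3(BJ)/def2-SVP, in electronic energy, raises the barrier, counted from the separated molecules, by 2.2 kcal/mol. For toluene, going from the gas phase to the SMD (solvation model based on density) continuum model of toluene at B3LYP-D3(BJ)/def2-SVP, in electronic energy, raises the barrier, counted from the separated molecules, by 1.2 kcal/mol.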